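In `C[C@:8](c1ncco1)([CH2:5][CH:7]=[CH2:6])[CH:9]=[CH2:1]>>C/[C:8](c1ncco1)=[CH:9]\[CH2:1][CH2:6][CH:7]=[CH2:5]` one bond has to be made, C6-C1, and one has to be broken, C5-C8. As drawn, from left to right, this step is a Cope rearrangement. The reactant has an open-chain diene skeleton built on one quaternary carbon, C8. Four different groups sit on C8: a methyl group, an oxazole ring, the allyl arm that starts at C5, and the vinyl arm that starts at C9. C8 is a stereocentre, drawn with one definite configuration. The oxazole ring is joined to C8 through the carbon that lies between its nitrogen and its oxygen, and its own bonds stay as drawn. Along the allyl arm, C5 is a methylene carbon bound to C8, C7 bears one hydrogen, and C6 is a methylene end, double-bonded to C7. Along the vinyl arm, C9 bears one hydrogen and C1 is the other methylene end, double-bonded to C9. Read from end to end, C6, C7, C5, C8, C9 and C1 make one chain of six carbons, with a double bond at each end and C5-C8 in the middle. At the saddle point the reacting atoms form a ring of six atoms, in the shape of a boat. Four further bonds change: C7-C5 rises to a double bond, C8-C9 rises to a double bond, C6-C7 drops to a single bond, and C9-C1 drops to a single bond. In the product C1 and C6 are neighbouring methylene carbons joined by the new bond. C8 is no stereocentre there: it bears the methyl group, the oxazole ring and a double bond to C9, drawn with the methyl group and C1 on the same side. C5 is now a methylene end, double-bonded to C7. Geometries from B3LYP-D3(BJ)/def2-SVP; on them electronic energies in the gas phase, barriers from the reactant at its lowest located minimum. The barrier of this step: 35.0 kcal/mol at B3LYP/def2-SVP; 32.9 kcal/mol at B3LYP-D3(BJ)/def2-SVP; the move, -2.1 kcal/mol. Of its class 506 steps are computed alike: for them that move has a median of -2.6 kcal/mol, and eight of ten lie between -5.0 kcal/mol and -1.6 kcal/mol: this step lies inside that span. For a next step of this class computed alike: add the class's median to the barrier at B3LYP/def2-SVP and allow for 2.4 kcal/mol: so near the sum came to the barrier at B3LYP-D3(BJ)/def2-SVP in eight of ten or more of these steps. This step's own sum, 32.4 kcal/mol, misses its barrier at B3LYP-D3(BJ)/def2-SVP by 0.5 kcal/mol: within the allowance. On the same geometries the more reliable ωB97M-V/def2-TZVP puts this step's barrier about 11 kcal/mol higher than B3LYP-D3(BJ)/def2-SVP does, which would make it about 44 kcal/mol.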